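I make molecules for a living, so I start from the drawing: `[H]/N=[C:9](/N)[C:3](=O)[O:4][CH:6]=O>>O=[C:3]=[O:4].[H]/N=[C:9](/N)[CH:6]=O`. At first sight the forecaster reasoned that C9 would leave C3 and attach to C6 in one concerted move. It reasoned that C6 would let go of O4 in that same move, and it expected C3 and O4 to depart as carbon dioxide.

The drawing itself is easy to read. C9 carries two nitrogens and is joined to C3. C3 is a carbonyl carbon, linked through O4 to C6, and C6 is the formyl carbon. On the right-hand side C9 is joined to C6, and C3 and O4 stand apart as carbon dioxide. That makes two bonds that break, C3-C9 and C6-O4, and one that forms, C9-C6.

The forecaster pictured C9, C3, O4 and C6 as a ring of four atoms at the transition state. It argued that such a shift should be costly, because the migrating carbon would be bonded in part to both its old and its new partner at poor angles. Some help from the groups was expected. The forecaster mistakenly thought that the amidine on C9 could spread negative charge onto its imine nitrogen by conjugation, though a lone pair left on C9 would lie at right angles to the π system, and it reasoned that this spreading would make C3-C9 cheaper to break. It judged that C6 would be a good acceptor for the incoming carbon. The forecaster concluded that this help would not pay for the four-center arrangement, and it settled on a figure for the barrier with that in mind.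

For the geometry, the forecaster expected C6-O4 to be stretched but not severed, and it expected C9-C6 to be still long. It assumed that bond making and bond breaking would be comparably advanced, and it expected a central transition state.

The energy comes next. The level is ωB97M-V/def2-TZVP//B3LYP-D3(BJ)/def2-SVP in the gas phase and the energies are given in electronic energy, unless something else is named; a barrier is counted from the minimum at the reactant end of the path. Between the two sides of the drawing the calculation has a reaction energy of -14.8 kcal/mol in electronic energy between the minima at the two ends of the path at ωB97M-V/def2-TZVP//B3LYP-D3(BJ)/def2-SVP in the gas phase. The height of the pass is what anyone wanting to run this reaction cares about. For that height the calculation gives a barrier of 66.7 kcal/mol in electronic energy above the minimum at the reactant end of the path at ωB97M-V/def2-TZVP//B3LYP-D3(BJ)/def2-SVP in the gas phase. The blind forecast of 43.0 kcal/mol for the barrier in electronic energy above the minimum at the reactant end of the path at ωB97M-V/def2-TZVP//B3LYP-D3(BJ)/def2-SVP in the gas phase lies 23.7 kcal/mol under the calculated value.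

Now the shape of the pass. The saddle point has a single imaginary frequency of 798i cm-1, and along the path the bonds change in one stage. The new bond finishes as C9-C6 measuring 1.51 Å at the product end of the path, and the saddle point has C9-C6 measuring 1.96 Å at the transition state. The forecast of 2.00 Å for C9-C6 is 0.04 Å longer than the calculated value and counts as a hit. The link from the formyl carbon to its oxygen starts as C6-O4 measuring 1.38 Å at the reactant end of the path, and the saddle point has C6-O4 measuring 1.81 Å at the transition state. The forecast of 1.85 Å for C6-O4 is 0.04 Å longer than the calculated value and counts as a hit. That leaves the third bond, which starts as C3-C9 measuring 1.52 Å at the reactant end of the path and reaches C3-C9 measuring 1.88 Å at the transition state. C9-C6 at the transition state, 1.96 Å, is longer than C3-C9, 1.88 Å.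

Lengths alone tell a chemist only so much, and bond orders help. By bond order is meant the Wiberg bond order in the IAO basis, by charge the IAO charge, at B3LYP-D3(BJ)/def2-SVP. The two bonds on their way out can be set side by side. The bond order of C3-C9 at the transition state, 0.45, and that of C6-O4, 0.40, are about the same. The bond coming in has a C9-C6 bond order of 0.39 at the transition state, and the one that stays in the carbon dioxide has a C3-O4 bond order of 1.40.

Counted as progress, C9-C6 stands at 40% of its change in bond order. On the same count, C3-C9 stands at 52% of its change in bond order, and C6-O4 stands at 59% of its change in bond order. The three forming and breaking bonds have made 50% of their change in bond order on average. Where does that leave the saddle point on the path? The blind forecast that the transition state would be central holds: the saddle point is central.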